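`O=[N+]([O-])c1cccc([C@H:9]2[CH:5]=[CH:8][CH2:1][S@@:3](=O)[O:4]2)c1>>O=[N+]([O-])c1cccc(/[CH:9]=[CH:5]/[CH:8]=[CH2:1])c1.O=[S:3]=[O:4]`

`O=[S@:3]1[CH2:1][CH:8]=[CH:5][C@@H:9](C2CC2)[O:4]1>>O=[S:3]=[O:4].C1CC1/[CH:9]=[CH:5]/[CH:8]=[CH2:1]`

The pair shown is made of two reactions of a single class: from left to right as drawn, a retro-hetero-Diels-Alder loss of sulfur dioxide from a sultine to a diene each time.

The single change between the two structures is the group on C9: the 3-nitrophenyl member carries a 3-nitrophenyl group at that atom, the cyclopropyl member a cyclopropyl group. The left-hand side of each reaction is one molecule, the sultine, whose ring of six atoms runs through C9, C5, C8, C1, S3 and O4 and closes at C9. S3 also bears an oxygen outside the ring, and the ring's carbon-carbon double bond joins C5 and C8. The right-hand side of each reaction is two molecules: sulfur dioxide, which contains S3 and O4, and an open-chain diene with the carbon sequence C9, C5, C8, C1.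

Two bonds of the left-hand side are gone in both members: C1-S3 breaks, and C9-O4 breaks. The right-hand side has new double bonds: C1-C8 rises to a double bond, C5-C9 rises to a double bond, and O4-S3 rises to a double bond. C8-C5 drops to a single bond.

The varied group stands directly on C9, an atom whose bonds change. On the left-hand side, C9 is the ring carbon bonded to O4 and C5; on the right-hand side, it is the diene carbon at the end of the chain opposite C1. Sulfur dioxide contains no part of the group. In the 3-nitrophenyl member, the nitro group stands meta to the benzene ring carbon bonded to C9.

Right-hand side less left-hand side, taken between the separate, relaxed molecules of the two sides: that is either member's reaction energy; reactants and products keep their gas-phase structures, and the solvent model is applied to these in a single-point calculation; which member has the lower, that is the more negative, reaction energy is said only for differences above 1.0 kcal/mol; what is compared throughout is the electronic reaction energy at B3LYP-D3(BJ)/def2-SVP.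

In the gas phase the 3-nitrophenyl member shows a reaction energy of 10.4 kcal/mol, the cyclopropyl member one of 13.6 kcal/mol; the 3-nitrophenyl member's reaction energy is the lower of the two, by 3.2 kcal/mol.

The 3-nitrophenyl member has a reaction energy of 10.3 kcal/mol in a conductor-like polarizable continuum model of toluene, the cyclopropyl member one of 13.7 kcal/mol; the two differ by 3.4 kcal/mol, with the 3-nitrophenyl member the lower.

Run the cyclopropyl member's reaction forwards and the 3-nitrophenyl member's backwards, on paper: the energy of that exchange is the cyclopropyl member's reaction energy less the 3-nitrophenyl member's.

On going from the gas phase to the conductor-like model of toluene the reaction energy of the 3-nitrophenyl member shifts by -0.1 kcal/mol, the one of the cyclopropyl member by +0.1 kcal/mol; the difference between the two changes by 0.2 kcal/mol, from +3.2 kcal/mol to +3.4 kcal/mol.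

Within the class (240 counted pairs from 221 reactions), one reaction energy shifts by 0.3 kcal/mol and a pair's difference by 0.2 kcal/mol (median sizes); in eight pairs out of ten the difference changes by 0.4 kcal/mol at most; a lower member is named in the gas phase in 132 pairs; in the conductor-like model of toluene that member stays lower in 125, gives way in none, and the call is too close in 7; that count includes this pair.

Given a further pair from this class, no correction is applied: the difference in the gas phase is taken over in the conductor-like model of toluene, and eight times out of ten that misses by 0.4 kcal/mol or less; the ranking is kept in 125 of 132 ranked pairs; for a single reaction energy the median shift is 0.3 kcal/mol, above the difference's 0.2 kcal/mol yet under two times that; the counts compare one setting with the other and give no verdict on the continuum model.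

This pair's own difference changes by 0.2 kcal/mol between the two settings, within the rule's 0.4 kcal/mol; the ranking is the same both times: the 3-nitrophenyl member lies lower in the gas phase and in the conductor-like model of toluene.

How often such an estimate holds was counted on some computed cases of the class; for further cases it may hold less often.

A basis as small as def2-SVP describes oxidised sulfur poorly. On the same geometries the more reliable ωB97M-V/def2-TZVP gives gas-phase reaction energies of +5.5 kcal/mol for the 3-nitrophenyl member and +8.6 kcal/mol for the cyclopropyl member.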